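`O=c1o[cH:3][cH:1][cH:4][cH:9]1.C[C:6](C)=[CH:7]Cl>>C[C:6]1(C)[C@H:9]2C(=O)O[C@H:3]([CH:1]=[CH:4]2)[C@@H:7]1Cl`

`O=c1o[cH:3][cH:1][cH:4][cH:9]1.C[C:6](C)=[CH:7]C=O>>C[C:6]1(C)[C@H:9]2C(=O)O[C@H:3]([CH:1]=[CH:4]2)[C@@H:7]1C=O`

The pair shown is made of two reactions of a single class: from left to right as drawn, a Diels-Alder reaction of a 2-pyrone with an alkene each time.

Both reactions have the same pyrone on the left-hand side, `O=c1[cH:9][cH:4][cH:1][cH:3]o1`, beside an alkene whose C6 carries two methyl groups and whose C7 carries a hydrogen atom and a further group. Each right-hand side is one bicyclic lactone, with three bridges of two atoms each joining two bridgehead carbons. C3 and C9 are these bridgeheads. Two new bonds stand on the right-hand side of both reactions: C9-C6 forms and C3-C7 forms. The double bonds C1-C3, C9-C4 and C6-C7 of the left-hand side are gone: each drops to a single bond. C4-C1 rises to a double bond. The one changed group is the one on C7: a chlorine atom in the chloro member, a formyl group in the formyl member. That group sits directly on C7, one of the atoms whose bonds change. On the left-hand side C7 is an alkene carbon bonded to C6; on the right-hand side C7 is a ring carbon bonded to both C6 and C3.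

Either member's reaction energy is a difference between the separate, relaxed molecules of the two sides: right-hand side less left-hand side; a difference of 1.0 kcal/mol or less is too close to call; above that, the lower reaction energy is the more negative or less positive one; reactants and products keep the structures optimised at B3LYP-D3(BJ)/def2-SVP, where their harmonic frequencies are computed as well; the four reaction energies are computed at B3LYP-D3(BJ)/def2-SVP for the gas phase; free energy is meant at 298.15 K, with each molecule as an ideal gas at 1 atm; both reactions join two molecules into one; the entropy lost with the free motion of two molecules enters only the free energy, with a plus sign. In electronic energy, -22.3 kcal/mol is computed as the reaction energy of the chloro member, -18.2 kcal/mol as that of the formyl member: a difference of 4.1 kcal/mol, and the chloro member lies lower. The chloro member has a reaction energy of -2.9 kcal/mol in free energy, the formyl member one of 1.0 kcal/mol: the chloro member is lower in reaction energy by 3.9 kcal/mol. The difference, the formyl member's reaction energy less the chloro member's, is what a formal exchange would cost or give: the formyl member's reaction forwards together with the chloro member's backwards. On going from electronic energy to free energy the reaction energy of the chloro member shifts by +19.4 kcal/mol, the one of the formyl member by +19.2 kcal/mol; that takes the difference from +4.1 kcal/mol to +3.9 kcal/mol: a change of 0.2 kcal/mol. The count for this class covers 178 pairs built from 125 reactions: by size, reaction energies shift by 18.7 kcal/mol in the median and differences change by 0.3 kcal/mol; eight in ten differences change by no more than 0.7 kcal/mol; a lower member is named in electronic energy in 124 pairs; in free energy that member stays lower in 109, gives way in none, and the call is too close in 15; that count includes this pair. For one more pair from the class, take the difference as it stands in electronic energy and use that value in free energy: eight pairs out of ten stay within 0.7 kcal/mol; the ranking is kept in 109 of 124 ranked pairs; single reaction energies are shifted at least twice as much, 18.7 kcal/mol against 0.3 kcal/mol in the median; the 0.7 kcal/mol reflects how the differences scatter, not how accurate the harmonic treatment is. The rule, applied to this pair, misses by 0.2 kcal/mol, within the 0.7 kcal/mol allowed; and the chloro member keeps the lower reaction energy from electronic energy to free energy.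

How often such an estimate holds was counted on some computed cases of the class; for further cases it may hold less often.

B3LYP-D3(BJ)/def2-SVP puts the electronic reaction energies too high: on the same geometries ωB97M-V/def2-TZVP gives -28.0 kcal/mol for the chloro member and -25.9 kcal/mol for the formyl member. In free energy that makes -6.7 kcal/mol for the formyl member, which is downhill, not uphill.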